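We look for the bonds to make and break in `C[C:2](=[CH2:8])[C:9](c1ccccc1Cl)=[N+:7]=[N-:5]>>C[C:2]1=[C:9](c2ccccc2Cl)[N:7]=[N:5][CH2:8]1`. Five atoms run in a chain, C8, C2, C9, N7, N5, and joining the two ends of that chain closes a ring of five atoms. C8-N5 forms. Nothing breaks outright as drawn: C8-C2 and C9-N7 drop to single bonds and C2-C9 rises to a double bond. C2 keeps its methyl group, C9 keeps its chlorinated phenyl ring, and the formal charges on N7 and N5 are gone in the product. As drawn, from left to right, this step is a 1,5-electrocyclisation of a vinyldiazo compound to a 3H-pyrazole.

Now we want a height for the saddle point on this path. How high does it stand above the reactant? How far does that height differ when the same structures go to other levels? And where does the product lie at each of them? We optimise the saddle point and the minima on both sides at B3LYP-D3(BJ)/def2-SVP, and every other level is a single point on those structures. Here the level is B3LYP-D3(BJ)/def2-SVP in the gas phase, energies are told in electronic energy and a barrier is measured from the reactant at its lowest located minimum, save where something else is named.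

Before any barrier, we take what each change of level does, starting from the geometry's own level. Take the dispersion term alone, and at B3LYP-D3(BJ)/def2-SVP, in electronic energy, the D3(BJ) dispersion term moves the barrier, counted from the reactant at its lowest located minimum, by 0.2 kcal/mol: the two values count as about the same. The basis set is the next thing we change, and from B3LYP-D3(BJ)/def2-SVP to B3LYP-D3(BJ)/6-31G(d)//B3LYP-D3(BJ)/def2-SVP the barrier, counted from the reactant at its lowest located minimum, falls by 1.5 kcal/mol; both barriers are in electronic energy in the gas phase. Then we change both functional and basis set, and from B3LYP-D3(BJ)/def2-SVP to M06-2X/def2-TZVP//B3LYP-D3(BJ)/def2-SVP the barrier, counted from the reactant at its lowest located minimum, rises by 4.2 kcal/mol; both barriers are in electronic energy in the gas phase. Another single point keeps that basis set under a new functional, and from B3LYP-D3(BJ)/def2-SVP to PBE0-D3(BJ)/def2-TZVP//B3LYP-D3(BJ)/def2-SVP the barrier, counted from the reactant at its lowest located minimum, moves by 0.3 kcal/mol: the two values count as about the same; both barriers are in electronic energy in the gas phase. Finally we return to the original basis set with one further functional, and from B3LYP-D3(BJ)/def2-SVP to ωB97X-D/def2-SVP//B3LYP-D3(BJ)/def2-SVP the barrier, counted from the reactant at its lowest located minimum, rises by 1.9 kcal/mol; both barriers are in electronic energy in the gas phase.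

With those differences on the board, how high is the saddle point itself? One set of structures, the saddle point and the minima on both sides as optimised at B3LYP-D3(BJ)/def2-SVP, gives a barrier in electronic energy above the reactant at its lowest located minimum in the gas phase of 24.3 kcal/mol at B3LYP-D3(BJ)/def2-SVP, 24.5 kcal/mol at B3LYP/def2-SVP, 22.8 kcal/mol at B3LYP-D3(BJ)/6-31G(d), 28.5 kcal/mol at M06-2X/def2-TZVP, 24.0 kcal/mol at PBE0-D3(BJ)/def2-TZVP and 26.2 kcal/mol at ωB97X-D/def2-SVP.

Now the reaction energies, in the same sequence of levels. We start with a -9.9 kcal/mol reaction energy in electronic energy between the reactant and the product, each at its lowest located minimum at B3LYP-D3(BJ)/def2-SVP in the gas phase. Next on the board stand a -10.2 kcal/mol reaction energy in electronic energy between the reactant and the product, each at its lowest located minimum at B3LYP/def2-SVP//B3LYP-D3(BJ)/def2-SVP in the gas phase and a -12.7 kcal/mol reaction energy in electronic energy between the reactant and the product, each at its lowest located minimum at B3LYP-D3(BJ)/6-31G(d)//B3LYP-D3(BJ)/def2-SVP in the gas phase. Then we write down a -12.5 kcal/mol reaction energy in electronic energy between the reactant and the product, each at its lowest located minimum at M06-2X/def2-TZVP//B3LYP-D3(BJ)/def2-SVP in the gas phase, a -14.7 kcal/mol reaction energy in electronic energy between the reactant and the product, each at its lowest located minimum at PBE0-D3(BJ)/def2-TZVP//B3LYP-D3(BJ)/def2-SVP in the gas phase and a -15.3 kcal/mol reaction energy in electronic energy between the reactant and the product, each at its lowest located minimum at ωB97X-D/def2-SVP//B3LYP-D3(BJ)/def2-SVP in the gas phase.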